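In `C[S:5](=O)(=O)[N:7]1C[CH2:8]1` the nitrogen N7 bears a methanesulfonyl group through S5, and the neighbouring carbon C8 is a plain methylene with no branch. That molecule is a three-membered ring of one nitrogen and two carbons. Its partner is the azide anion `[N-:4]=[N+:9]=[N-:6]`, with N4 and N6 at the two ends and N9 in the centre. The reaction as drawn is `[N-:4]=[N+:9]=[N-:6].C[S:5](=O)(=O)[N:7]1C[CH2:8]1>>C[S:5](=O)(=O)[N-:7]C[CH2:8][N:4]=[N+:9]=[N-:6]`. The step drawn here, read from left to right, is a ring opening of an aziridine by an anionic nucleophile. In the drawing, N4-C8 forms and C8-N7 breaks. The right side carries its formal negative charge on N7, beside a neutral azide group.

From these structures one would expect the sulfonyl group to make the step feasible. The forecaster reasoned that this group would stabilise the negative charge developing on N7. Opening the ring should lower the barrier below that of an attack on an open-chain alkyl amine. The forecaster judged the azide anion a good but weakly basic nucleophile. It expected the protic medium to stabilise the anion before reaction and to raise the barrier. The forecaster reasoned that in the reaction energy one carbon-nitrogen bond would be traded for another of similar strength. Moving the charge from the azide to the more basic sulfonamide nitrogen should cost a little. The opening of the ring was expected to outweigh that cost and to leave the step clearly downhill.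

Attention now turns to the calculation, and first to what its energies refer to. Unless something else is named, an energy here is an electronic energy at ωB97M-V/def2-TZVP on geometries from B3LYP-D3(BJ)/ma-def2-SVP (with p functions on hydrogen) in a conductor-like polarizable continuum model of methanol, and a barrier is counted from the separated molecules; the geometries were optimised in that medium too. For the saddle point of this step, the calculation gives an 18.7 kcal/mol barrier in electronic energy above the separated molecules at ωB97M-V/def2-TZVP//B3LYP-D3(BJ)/ma-def2-SVP (with p functions on hydrogen) in a conductor-like polarizable continuum model of methanol. The blind forecast of 16.0 kcal/mol for the barrier in electronic energy above the separated molecules at ωB97M-V/def2-TZVP//B3LYP-D3(BJ)/ma-def2-SVP (with p functions on hydrogen) in a conductor-like polarizable continuum model of methanol came out 2.7 kcal/mol too low.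

That value is a bare electronic energy, the first of several kinds that can be quoted for one and the same saddle point. Zero-point energy is the vibrational energy that every molecule retains even in its lowest state. With this term included, the saddle point carries an 18.6 kcal/mol barrier in electronic energy with zero-point energy above the separated molecules at ωB97M-V/def2-TZVP//B3LYP-D3(BJ)/ma-def2-SVP (with p functions on hydrogen) in a conductor-like polarizable continuum model of methanol. Enthalpy then brings an 18.6 kcal/mol barrier in enthalpy above the separated molecules at ωB97M-V/def2-TZVP//B3LYP-D3(BJ)/ma-def2-SVP (with p functions on hydrogen) in a conductor-like polarizable continuum model of methanol. Free energy comes next, and the harmonic treatment yields a 26.9 kcal/mol barrier in free energy (harmonic, 1 atm) above the separated molecules at ωB97M-V/def2-TZVP//B3LYP-D3(BJ)/ma-def2-SVP (with p functions on hydrogen) in a conductor-like polarizable continuum model of methanol. In the low-mode treatment the climb comes out as a 28.0 kcal/mol barrier in free energy (low modes after Grimme, 1 atm) above the separated molecules at ωB97M-V/def2-TZVP//B3LYP-D3(BJ)/ma-def2-SVP (with p functions on hydrogen) in a conductor-like polarizable continuum model of methanol. The standard state is a further setting of the free energy. At the other standard state, the harmonic treatment yields a 25.0 kcal/mol barrier in free energy (harmonic, 1 M) above the separated molecules at ωB97M-V/def2-TZVP//B3LYP-D3(BJ)/ma-def2-SVP (with p functions on hydrogen) in a conductor-like polarizable continuum model of methanol. The low-mode treatment there comes to a 26.1 kcal/mol barrier in free energy (low modes after Grimme, 1 M) above the separated molecules at ωB97M-V/def2-TZVP//B3LYP-D3(BJ)/ma-def2-SVP (with p functions on hydrogen) in a conductor-like polarizable continuum model of methanol.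

Every barrier above starts from the separated molecules. The path itself begins at a minimum, the complex of the two partners, and this minimum is a second starting point. From that zero the saddle point carries a 22.4 kcal/mol barrier in electronic energy above the complex of the two partners at ωB97M-V/def2-TZVP//B3LYP-D3(BJ)/ma-def2-SVP (with p functions on hydrogen) in a conductor-like polarizable continuum model of methanol. The free energy from the same zero yields a 22.4 kcal/mol barrier in free energy (harmonic, 1 atm) above the complex of the two partners at ωB97M-V/def2-TZVP//B3LYP-D3(BJ)/ma-def2-SVP (with p functions on hydrogen) in a conductor-like polarizable continuum model of methanol. Counted from the complex of the two partners the barrier in electronic energy at B3LYP-D3(BJ)/ma-def2-SVP (with p functions on hydrogen) in a conductor-like polarizable continuum model of methanol is 3.4 kcal/mol higher than counted from the separated molecules. One caution: in a basis of this size each partner borrows the other's basis functions once the two are close, which lowers the complex and the transition state by a few kcal/mol against the separated molecules (basis-set superposition).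

The path closes with the energy of the whole step. The step has a -10.5 kcal/mol reaction energy in electronic energy between the minima at the two ends of the path at ωB97M-V/def2-TZVP//B3LYP-D3(BJ)/ma-def2-SVP (with p functions on hydrogen) in a conductor-like polarizable continuum model of methanol. The geometry level gives a -11.0 kcal/mol reaction energy in electronic energy between the minima at the two ends of the path at B3LYP-D3(BJ)/ma-def2-SVP (with p functions on hydrogen) in a conductor-like polarizable continuum model of methanol. The two sides show a -15.1 kcal/mol reaction energy in electronic energy between the separate, relaxed molecules of the two sides at ωB97M-V/def2-TZVP//B3LYP-D3(BJ)/ma-def2-SVP (with p functions on hydrogen) in a conductor-like polarizable continuum model of methanol. The blind forecast of -18.0 kcal/mol for the reaction energy in electronic energy between the separate, relaxed molecules of the two sides at ωB97M-V/def2-TZVP//B3LYP-D3(BJ)/ma-def2-SVP (with p functions on hydrogen) in a conductor-like polarizable continuum model of methanol came out 2.9 kcal/mol too low.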